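Let us start with the one thing that differs on the board. In `[CH2:4]=[C:6](Cl)[CH-:8][N+:2](=[CH2:7])C` the group on C6 is chloro; in `[CH2:4]=[C:6]([CH-:8][N+:2](=[CH2:7])C)[Si](C)(C)C` the group on C6 is trimethylsilyl, and every other atom stays as it was. We draw the step for the chloro member, with labels on the reacting atoms: `C[N+:2]([CH-:8][C:6](Cl)=[CH2:4])=[CH2:7]>>C[N:2]1[CH:8]=[C:6](Cl)[CH2:4][CH2:7]1`.

Let us read it from the left. N2 carries a methyl group and joins C7, a methylene end, to C8; C8 is bonded to C6, and C6 to the other methylene end, C4. C7-C4 forms, N2-C7 drops to a single bond, C6-C4 drops to a single bond, and C8-C6 rises to a double bond. The product, `CN1C=C(Cl)CC1`, is a five-membered ring.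

Where does the varied group stand? It stands on C6, an atom in two of the changing bonds and the neighbour of C4, one end of the new bond. C6 itself is neither end of that new bond.

We can put three questions on the board. What does exchanging chloro for trimethylsilyl on C6 do to the barrier? What does it do to the C7-C4 distance at the transition state? And where does each member end up?

We need one convention for the energies: unless something else is named, an energy here is an electronic energy at ωB97M-V/def2-TZVP on geometries from B3LYP-D3(BJ)/def2-SVP in the gas phase, and a barrier is counted from the reactant at its lowest located minimum. In the calculation, going from the chloro member to the trimethylsilyl member lowers the barrier in electronic energy above the reactant at its lowest located minimum at ωB97M-V/def2-TZVP//B3LYP-D3(BJ)/def2-SVP in the gas phase by 2.3 kcal/mol, from 9.8 kcal/mol to 7.5 kcal/mol.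

Now we look at the two transition states. When we speak of how far a bond has come, bond orders are Wiberg bond orders in the IAO basis, at B3LYP-D3(BJ)/def2-SVP. As for where the two saddle points lie along the path, the transition state is early in both members.

C4 is the neighbour of the varied position. The bond to look at is C7-C4, the one that forms. How long is it in each optimised structure? C7-C4 at the transition state of the chloro member, 2.45 Å, is shorter than that bond at the transition state of the trimethylsilyl member, 2.51 Å.

Next we go to the end of the step, where the ring stands closed. The calculation has it that the reaction energy in electronic energy between the separate, relaxed molecules of the two sides at ωB97M-V/def2-TZVP//B3LYP-D3(BJ)/def2-SVP in the gas phase for the trimethylsilyl member, -48.9 kcal/mol, is lower than that for the chloro member, -42.7 kcal/mol.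

Does the C7-C4 distance at the transition state go along with the barrier here?

In this pair the lower barrier in electronic energy above the reactant at its lowest located minimum at ωB97M-V/def2-TZVP//B3LYP-D3(BJ)/def2-SVP in the gas phase goes with the longer C7-C4 distance at the transition state.

We have one last line to write on the board. Then come the two barriers again, from the method that made the geometries: the barrier in electronic energy above the reactant at its lowest located minimum at B3LYP-D3(BJ)/def2-SVP in the gas phase for the chloro member, 10.6 kcal/mol, is higher than that for the trimethylsilyl member, 8.2 kcal/mol.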